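`[H]/[N:8]=[CH:1]\CN.C[CH:6](N)[NH2:4]`

Which of the bonds H6-C1, H4-N8, C6-H6 and N4-H4 have to be made, and which broken, in `[H]/[N:8]=[CH:1]\CN.C[CH:6](N)[NH2:4]>>[H]/[N:4]=[C:6](\C)N.NC[CH2:1][NH2:8]`? The steps classed with this one are steps that start from two molecules, taken from a public data set and computed anew; they share one pattern of bonds with it: a carbon-hydrogen bond forms, a hydrogen-nitrogen bond forms, a carbon-hydrogen bond breaks, a hydrogen-nitrogen bond breaks, a carbon-nitrogen single bond becomes a double bond and a carbon-nitrogen double bond becomes a single bond. For the class it counts which bonds change and which of them share an atom, nothing else in the molecules; no member has more than 9 non-hydrogen atoms.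

What are the two molecules? The molecule `[H]/[N:8]=[CH:1]\CN` is an imine: N8 carries one hydrogen and is double-bonded to C1, and C1 carries one hydrogen and an aminomethyl group. The molecule `C[CH:6](N)[NH2:4]` is a diamine with both nitrogens on one carbon: C6 carries a methyl group, an amino group, H6 and N4, and N4 carries H4 and a second hydrogen.

Which atoms change partners? C6-H6 and N4-H4 break, and H6-C1 and H4-N8 form: the diamine hands two hydrogens to the imine, H6 from carbon to carbon and H4 from nitrogen to nitrogen. C6-N4 rises to a double bond, and C1-N8 drops to a single bond. At the saddle point the reacting atoms form a ring of six atoms, running C1, H6, C6, N4, H4, N8.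

What is new in the products? The amidine `[H]/[N:4]=[C:6](\C)N` has C6 bearing the methyl group, the amino group and the doubly bonded N4, which keeps one hydrogen. The other product, `NC[CH2:1][NH2:8]`, is ethylenediamine, with C1 now a methylene carbon holding the former H6 and N8 an amino nitrogen holding H4.

Both barriers are electronic energies in the gas phase, counted from the separated molecules, on geometries from B3LYP-D3(BJ)/def2-SVP.

Between B3LYP-D3(BJ)/def2-SVP and ωB97M-V/def2-TZVP this step's barrier moves by +10.2 kcal/mol: from 25.5 kcal/mol to 35.7 kcal/mol. Eight of ten of the 33 steps of its class computed alike show a move between +10.0 kcal/mol and +12.0 kcal/mol, with a median of +10.6 kcal/mol: this step lies inside that span. Take the barrier at B3LYP-D3(BJ)/def2-SVP of a next step computed alike and add the median of its class; the barrier at ωB97M-V/def2-TZVP should lie within 1.4 kcal/mol of that: eight of ten or more of the counted steps lay inside. Taken as it is, this step's barrier at B3LYP-D3(BJ)/def2-SVP misses the one at ωB97M-V/def2-TZVP by 10.2 kcal/mol; adding the median gives 36.1 kcal/mol and leaves 0.4 kcal/mol: within the allowance. This step is itself among the 33 steps counted.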